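Which groups sit on or next to the reacting atoms? The step as drawn is `CC(=O)[CH:2]=[N+:5]=[N-:4].C[C:8]#[C:7]Br>>CC(=O)[C@@H:2]1[N:5]=[N:4][C:7](Br)=[C:8]1C`. In the diazo compound `CC(=O)[CH:2]=[N+:5]=[N-:4]`, C2 carries an acetyl group and one hydrogen, and its remaining bond runs to N5, with N4 at the end of the chain. N5 bears a formal positive charge and N4 a formal negative charge. In the alkyne `C[C:8]#[C:7]Br`, C8 carries a methyl group, C7 carries a bromine, and a triple bond joins C8 and C7.

As drawn, from left to right, this step is a 1,3-dipolar cycloaddition of a diazo compound to an alkyne.

Which atoms of the two molecules become joined? The chain of C2, N5 and N4 has two ends, C2 and N4, and the alkyne has its two carbons, C8 and C7. C2 pairs with C8, the carbon with the methyl group. N4 pairs with C7, the carbon with the bromine. So C2-C8 forms and N4-C7 forms, and these two new bonds are both drawn as single bonds.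

What becomes of the bonds already present? C2-N5 drops to a single bond. C8-C7 drops to a double bond. N5-N4 is drawn as a double bond on both sides of the arrow. No bond is drawn as breaking, and every atom of both molecules stays in the product.

What is new in the product? The molecule `CC(=O)[C@@H:2]1[N:5]=[N:4][C:7](Br)=[C:8]1C` contains a ring of five atoms, closed by the two new bonds. In it C2 is a stereocentre bearing the acetyl group and its hydrogen, C8 bears the methyl group and C7 the bromine. N5 and N4 no longer carry formal charges, and each is bonded to a ring carbon and to the other nitrogen.

Counted from the separated molecules; in this class two molecules meet at the saddle point; all at B3LYP-D3(BJ)/def2-SVP, geometries and harmonic frequencies too, as ideal gases at 298.15 K and 1 atm each. The Gibbs free energy of activation is the electronic barrier plus the changes in zero-point energy and thermal enthalpy, plus the entropy term, which is minus the temperature times the change in entropy. A correction of +12.5 kcal/mol leads from 15.7 kcal/mol in electronic energy to 28.2 kcal/mol in free energy. The entropy term alone comes to +12.0 kcal/mol: at the saddle point two molecules move as one unit, and free motion has turned into vibration. In the 227 reactions counted for this class the median correction is +12.8 kcal/mol, four in five from +11.6 kcal/mol to +14.4 kcal/mol; here it lies inside that range. For a further reaction of the class: its electronic barrier plus 12.8 kcal/mol, margin 1.6 kcal/mol: enough in at least four of five counted reactions. 15.7 kcal/mol plus 12.8 kcal/mol makes 28.5 kcal/mol; computed: 28.2 kcal/mol; the gap, 0.3 kcal/mol, lies inside the margin.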